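The bonds that have to be made and broken between labelled atoms stand in the drawn reaction, `O=C(c1cccc(-[c:9]2[n:5][s:7][c:3](=O)[o:2]2)c1)C(F)(F)F>>O=C(c1cccc([C:9]#[N+:5][S-:7])c1)C(F)(F)F.O=[C:3]=[O:2]`. The step drawn here, read from left to right, is a loss of carbon dioxide from a 1,3,4-oxathiazol-2-one to a nitrile sulfide. The reactant, `O=C(c1cccc(-[c:9]2[n:5][s:7][c:3](=O)[o:2]2)c1)C(F)(F)F`, is built on a benzene ring with two substituents in a meta relationship: a trifluoroacetyl group and a five-membered heterocycle, attached through one of its carbons. The labelled atoms of that heterocycle run C9, N5, S7, C3, O2 and back to C9. C9 is the carbon that carries the benzene ring, and C3 bears an exocyclic carbonyl oxygen. Neither C9 nor C3 carries hydrogen. Two bonds break, C9-O2 and S7-C3. No new bond joins atoms that are apart in the reactant. The product side holds two separate molecules. One is the nitrile sulfide, `O=C(c1cccc([C:9]#[N+:5][S-:7])c1)C(F)(F)F`, an open chain of C9, N5 and S7 on the benzene ring. Its C9-N5 bond, a ring bond in the reactant, is drawn as a triple bond. N5 bears a formal positive charge. S7 is the terminal atom of the chain, with N5 as its only neighbour, and bears a formal negative charge. The other molecule is carbon dioxide, `O=[C:3]=[O:2]`, in which C3 stands between O2 and the oxygen that was exocyclic in the reactant. Its C3-O2 bond, also a ring bond in the reactant, is drawn as a double bond. The comparison is of electronic energies in the gas phase; a reaction energy is the difference between the separate, relaxed molecules of the two sides; only the level of the energy changes: the geometries are those of B3LYP-D3(BJ)/def2-SVP. The reaction energy of this step is 15.3 kcal/mol at B3LYP-D3(BJ)/def2-SVP, 22.9 kcal/mol at ωB97M-V/def2-TZVP: the reaction energy shifts by +7.6 kcal/mol. Within the class, over 261 counted steps, shifts run from +6.1 kcal/mol to +9.0 kcal/mol in eight cases of ten, with a median of +7.5 kcal/mol; this step, one of those counted, lies inside that span. For a further step in this class, add 7.5 kcal/mol to its reaction energy at B3LYP-D3(BJ)/def2-SVP to estimate the one at ωB97M-V/def2-TZVP, usually to within 1.5 kcal/mol, that span's farthest reach from its median; what the margin covers is the shift's spread among the counted steps, not the error of either level. On this step: 15.3 kcal/mol plus 7.5 kcal/mol gives 22.8 kcal/mol; the calculation at ωB97M-V/def2-TZVP has 22.9 kcal/mol; 0.1 kcal/mol apart, inside the margin.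

How often such an estimate holds was counted on some computed cases of the class; for further cases it may hold less often.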